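`CC(=O)O[C:6]1=[CH:10][C:2](=[O:5])[C:7](=[O:9])[O:3]1`

Which bonds are made and broken at O3, C7, C2, C10 and C6 can be read from the labelled reaction: `CC(=O)O[C:6]1=[CH:10][C:2](=[O:5])[C:7](=[O:9])[O:3]1>>CC(=O)O[C:6]([CH:10]=[C:2]=[O:5])=[O:3].[C-:7]#[O+:9]`. As drawn, from left to right, this step is a loss of carbon monoxide from a furan-2,3-dione to an alpha-oxoketene.

The reactant is a five-membered ring of C6, C10, C2, C7 and O3. The ring oxygen O3 joins C6 to C7. C7 bears O9 and C2 bears O5, each as a carbonyl group, and these two carbonyl carbons are directly bonded to each other. C10 carries the one hydrogen on the ring and is doubly bonded to C6. Besides O3 and C10, C6 bears an acetoxy group, attached through its ester oxygen. This group carries no reacting label, and none of its bonds changes in the step as drawn.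

Two bonds break: O3-C7 and C7-C2. These are the two bonds that tie C7 into the ring, so the ring opens and C7 is then bonded to O9 alone. C7-O9 rises to a triple bond in the small product `[C-:7]#[O+:9]`, which is drawn with a formal negative charge on C7 and a formal positive charge on O9. No pair of atoms that is unbonded in the reactant becomes bonded in the products, and the other changes lie in bonds already present. O3-C6 rises to a double bond, C10-C6 drops to a single bond and C2-C10 rises to a double bond. C2-O5 is drawn as a double bond on both sides. What is new in the open-chain product `CC(=O)O[C:6](=[O:3])[CH:10]=[C:2]=[O:5]` is the pair of adjacent double bonds at C2 and the carbonyl group at C6.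

Both barriers count from the reactant at its lowest located minimum, at B3LYP-D3(BJ)/def2-SVP in the gas phase, with geometries and harmonic frequencies of that level; in this class one molecule passes through the saddle point. The energy that vibrations keep at absolute zero, the zero-point energy, differs between starting point and saddle point: that difference is added. A correction of -2.8 kcal/mol leads from 21.4 kcal/mol in electronic energy to 18.6 kcal/mol with zero-point energy. 313 reactions counted for the class: a median correction of -2.8 kcal/mol, four in five between -3.0 kcal/mol and -2.5 kcal/mol. For a further reaction of the class: its electronic barrier less 2.8 kcal/mol, margin 0.3 kcal/mol: enough in at least four of five counted reactions. Here: 21.4 kcal/mol less 2.8 kcal/mol leaves 18.6 kcal/mol, against 18.6 kcal/mol computed: 0.0 kcal/mol apart, inside the margin.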